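`Cl[C:6]#[N+:3][N-:5]c1ccccc1.C1COC([C:4]#[CH:8])O1`

Two bonds have to be made, C6-C8 and N5-C4, in `Cl[C:6]#[N+:3][N-:5]c1ccccc1.C1COC([C:4]#[CH:8])O1>>Cl[c:6]1[n:3][n:5](-c2ccccc2)[c:4](C2OCCO2)[cH:8]1`; none has to be broken outright. As drawn, from left to right, this step is a 1,3-dipolar cycloaddition of a nitrile imine to an alkyne.

What does the first partner bring? The nitrile imine `Cl[C:6]#[N+:3][N-:5]c1ccccc1` is an open chain of three atoms: C6, N3 and N5. C6 carries a chlorine atom and is joined to N3 by a triple bond. N3 carries the formal positive charge. N5 carries the formal negative charge and a phenyl ring.

What does the second partner bring? The terminal alkyne `[CH:8]#[C:4]C1OCCO1` has its triple bond between C8 and C4. C8 carries a hydrogen atom. C4 carries a saturated five-membered ring of three carbon and two oxygen atoms, attached through the carbon that stands between the two oxygens.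

Which end meets which? The chlorine-bearing C6 bonds to the hydrogen-bearing C8, and the phenyl-bearing N5 bonds to C4, the alkyne carbon that holds the oxygen ring.

What is new in the product? `Cl[c:6]1[cH:8][c:4](C2OCCO2)[n:5](-c2ccccc2)[n:3]1` is a pyrazole, with a new five-membered ring of C6, N3, N5, C4 and C8. C6 bears the chlorine atom, N5 the phenyl ring, C4 the oxygen ring and C8 the hydrogen atom, and the formal charges are gone.

Counted from the complex of the two partners: electronic energies, gas phase, geometries from B3LYP-D3(BJ)/def2-SVP throughout. This step's barrier reads 5.5 kcal/mol at B3LYP-D3(BJ)/def2-SVP and 6.9 kcal/mol at B3LYP-D3(BJ)/def2-TZVP, a move by +1.4 kcal/mol. Eight of ten of the 121 steps of its class computed alike show a move between 0.0 kcal/mol and +1.2 kcal/mol, with a median of +0.8 kcal/mol: this step lies over the upper end of that span. Take the barrier at B3LYP-D3(BJ)/def2-SVP of a next step computed alike and add the median of its class; the barrier at B3LYP-D3(BJ)/def2-TZVP should lie within 0.8 kcal/mol of that: of the steps counted, eight of ten or more bear that out. This step's own two misses: 1.4 kcal/mol with nothing added, 0.6 kcal/mol with the median added (6.3 kcal/mol against 6.9 kcal/mol); the second is within the allowance; the allowance is the longer of the span's two sides from the median, so a step beyond the end nearer the median can still lie within the allowance. This step is itself among the 121 steps counted.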